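In the reaction `O=[C:9]([CH:2]=[N+:6]=[N-:1])[CH2:8]COc1ccccc1>>[N:1]#[N:6].O=[C:9]=[CH:2][CH2:8]COc1ccccc1`, C8-C2 forms, C8-C9 breaks and C2-N6 breaks. The step drawn here, read from left to right, is a Wolff rearrangement. The starting molecule, `[N-:1]=[N+:6]=[CH:2][C:9](=O)[CH2:8]COc1ccccc1`, is a diazo ketone. Its carbonyl carbon C9 carries the oxygen and two carbon neighbours, C2 and C8. C2 bears one hydrogen and the diazo unit: N6 is bonded to C2 and carries the positive formal charge, and N1, at the end of the unit, carries the negative one. C8 is a methylene carbon, and its other neighbour is another methylene that leads through an oxygen to a phenyl ring. Two products are drawn. `[N:1]#[N:6]` is the nitrogen molecule, with N6 and N1 joined by a triple bond. `O=[C:9]=[CH:2][CH2:8]COc1ccccc1` is a ketene: C9-C2 rises to a double bond, C9 now bears the oxygen and C2 alone, and C2 bears its hydrogen and the chain through C8. Electronic energies in the gas phase, barriers from the reactant at its lowest located minimum; both levels on geometries from B3LYP-D3(BJ)/def2-SVP. At B3LYP-D3(BJ)/def2-SVP this step's barrier is 44.9 kcal/mol, at B3LYP-D3(BJ)/def2-TZVP 38.7 kcal/mol: a move by -6.2 kcal/mol. Among the 107 steps of its class computed alike the median move is -5.7 kcal/mol; between -6.2 kcal/mol and -4.9 kcal/mol lie eight of ten: this step lies at the lower edge of that span. With the median of the class added, the barrier at B3LYP-D3(BJ)/def2-SVP met the one at B3LYP-D3(BJ)/def2-TZVP within 0.8 kcal/mol in eight of ten or more of the counted steps; the same sum and allowance serve for a next step computed alike. With nothing added this step's barriers at B3LYP-D3(BJ)/def2-SVP and at B3LYP-D3(BJ)/def2-TZVP lie 6.2 kcal/mol apart; the sum with the median, 39.2 kcal/mol, is 0.5 kcal/mol off, within the allowance. This step is itself among the 107 steps counted.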